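`Brc1ccc([CH2:8][OH:3])cc1.C1CC[C:6](=[O:5])C1`

The bonds to be made are H8-C6 and H3-O5, those to be broken are H8-C8 and O3-H3, and the heavy atoms of all four stand labelled in the reaction as drawn: `Brc1ccc([CH2:8][OH:3])cc1.C1CC[C:6](=[O:5])C1>>Brc1ccc([CH:8]=[O:3])cc1.C1CC[CH:6]([OH:5])C1`. The step drawn here, read from left to right, is an uncatalysed transfer of two hydrogens from an alcohol to a carbonyl group.

The alcohol is `[OH:3][CH2:8]c1ccc(Br)cc1`, a benzyl alcohol whose benzene ring carries a bromine atom para to the side chain. Its carbon C8 bears the ring, the oxygen O3 and two hydrogens, of which H8 is the one that moves; O3 is singly bonded to C8 and bears H3. The carbonyl partner is `[O:5]=[C:6]1CCCC1`, cyclopentanone, a five-membered ring of four methylene carbons and the carbonyl carbon C6. C6 bears two ring methylene groups and the doubly bonded oxygen O5, and it carries no hydrogen; O5 has no bond beyond the one to C6.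

Two hydrogens change partner. H8 passes from carbon to carbon: H8-C8 breaks and H8-C6 forms. H3 passes from oxygen to oxygen: O3-H3 breaks and H3-O5 forms. C8-O3 rises to a double bond and C6-O5 drops to a single bond. No bond forms between the carbon frameworks of the two molecules, and both rings stay as drawn. New on the right are an aldehyde, `[O:3]=[CH:8]c1ccc(Br)cc1`, whose C8 now bears one hydrogen and the doubly bonded O3, and an alcohol, `[OH:5][CH:6]1CCCC1`, cyclopentanol, whose C6 now bears the former H8 and a hydroxyl group made of O5 and the former H3.

Barriers from the separated molecules, in electronic energy, in the gas phase, on geometries optimised at B3LYP-D3(BJ)/def2-SVP. From M06-2X/def2-TZVP to ωB97M-V/def2-TZVP this step's barrier goes from 28.1 kcal/mol to 28.9 kcal/mol: by +0.8 kcal/mol. For that change the class's median is +1.3 kcal/mol over 92 steps computed alike; eight of ten lie between +0.9 kcal/mol and +1.6 kcal/mol; this step lies under the lower end of that span. A next step of this class computed alike: its barrier at M06-2X/def2-TZVP plus the class's median, give or take 0.4 kcal/mol, is what to expect at ωB97M-V/def2-TZVP: it held in eight of ten or more of these steps. For this step the sum did not come within the allowance: 29.4 kcal/mol, 0.5 kcal/mol from its barrier at ωB97M-V/def2-TZVP; with nothing added the two barriers lie 0.8 kcal/mol apart; this step is itself among the 92 steps counted.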